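The forecaster thought at once of a carbon-hydrogen bond of an alkane adding across the two ends of a dipole. Let us put the same structures on the board and go through them. To name the players: partner A is `[CH-:3]=[N+:4]=[C:8](C)N`, which bears C3, N4 and C8, and partner B is `C[CH3:6]`, which bears H6 and C6. In partner A the drawn formal charges put the minus on the terminal carbon C3 and the plus on N4, and C8 carries a methyl group and an amino group. Partner B offers only saturated carbons and their hydrogens.

What has to happen can be read straight from the drawing. C3-H6 forms, C8-C6 forms, and C6-H6 breaks. The atoms C3, N4, C8, C6 and H6 then make up a ring of five atoms at the transition state. In the product C8 bears four substituents: the methyl group, the amino group, the new ethyl group and the imine nitrogen.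

Now the reasoning from the structures alone. The forecaster reasoned that H6 would move toward the negatively charged C3 much like a proton. It reasoned that C6 would take on carbanion character as it gave up its hydrogen and would then attack C8. On the barrier, the forecaster argued that the alkane bond should be strong and nonpolar, with nothing on C6 that could steady a developing charge. The forecaster thought that the orbital match between the dipole and a saturated bond would be poor, and that the cyclic array would be costly to reach. A high barrier was therefore expected. On the geometry, the forecaster pictured the hydrogen transfer as the leading event, so the distance from C3 to H6 should already be short at the saddle point. The carbon-carbon contact was expected to remain long there. The forecaster concluded that a hydrogen partly handed over beside a still open carbon-carbon contact should place the transition state midway between the two ends.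

We turn to what the calculation gives, geometry before energy. The saddle point shows lengths of 1.35 Å for C3-H6 and 2.54 Å for C8-C6 and 1.45 Å for C6-H6 at the transition state. For reference, the calculation gives a C6-H6 distance of 1.10 Å at the reactant end of the path. At the other end it gives a C3-H6 distance of 1.11 Å at the product end of the path and a C8-C6 distance of 1.55 Å. The motion across the saddle point carries a single imaginary frequency of 1361i cm-1. Within that mode, C6-H6 makes up 56% of the stretching of the three forming and breaking bonds in the imaginary mode, and C8-C6 makes up 0% of the stretching of the three forming and breaking bonds in the imaginary mode.

How far has each bond changed? One convention is needed here: by bond order is meant the Wiberg bond order in the IAO basis, by charge the IAO charge, at B3LYP-D3(BJ)/def2-SVP. The calculation finds that C3-H6 stands at 56% of its change in bond order at the transition state, and that C6-H6 stands at 55% of its change in bond order. For the carbon-carbon contact, C8-C6 stands at 27% of its change in bond order. Over all of them, on average the three forming and breaking bonds stand at 46% of their change in bond order. As to the flow of charge, partner A has given up 0.16 e of charge at the transition state. On the alkane carbon the calculation gives C6 with a charge of -0.37 e at the reactant end of the path and then C6 with a charge of -0.47 e at the transition state. The orbitals of the separated molecules can be set beside this: the gap from the HOMO of partner A to the LUMO of partner B at B3LYP-D3(BJ)/def2-SVP, 6.4 eV, is smaller than the gap from the HOMO of partner B to the LUMO of partner A at B3LYP-D3(BJ)/def2-SVP, 9.2 eV.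

Now we need energies, and the convention for them: unless something else is named, an energy here is an electronic energy at M06-2X/def2-TZVP on geometries from B3LYP-D3(BJ)/def2-SVP in the gas phase, and a barrier is counted from the separated molecules. The calculation gives a 33.7 kcal/mol barrier in electronic energy above the separated molecules at M06-2X/def2-TZVP//B3LYP-D3(BJ)/def2-SVP in the gas phase. We can also ask where the cost sits, at the level of the geometry. There, the 22.7 kcal/mol of electronic energy to distort partner A, the 34.7 kcal/mol of electronic energy to distort partner B and the electronic interaction energy of -28.8 kcal/mol between them add up to the barrier of 28.6 kcal/mol in electronic energy above the separated molecules at B3LYP-D3(BJ)/def2-SVP in the gas phase.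

That leaves the items one by one. On the height of the barrier, the blind forecast of 44.0 kcal/mol for the barrier in electronic energy above the separated molecules at M06-2X/def2-TZVP//B3LYP-D3(BJ)/def2-SVP in the gas phase came out 10.3 kcal/mol too high. On the hydrogen contact, the blind forecast of 1.42 Å for C3-H6 at the transition state came out 0.07 Å too long, which counts as a hit. On the carbon-carbon contact, the forecast of 2.25 Å for C8-C6 came out 0.29 Å too short. On the position of the saddle point along the path, the blind forecast that the transition state would be central holds: the transition state is central.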